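`Fc1c(F)c(F)c([C:6]2=[CH:8][CH2:9]C[CH2:3]2)c(F)c1F>>Fc1c(F)c(F)c([C:6]2=[CH:3]C[CH:9]=[CH:8]2)c(F)c1F.[H][H]`

`FC(F)(F)[C:6]1=[CH:8][CH2:9]C[CH2:3]1>>FC(F)(F)[C:6]1=[CH:3]C[CH:9]=[CH:8]1.[H][H]`

As drawn, from left to right, either reaction is a loss of dihydrogen from a five-membered ring (a 1,4-elimination across the ring).

The single change between the two structures is the group on C6. In the pentafluorophenyl member, C6 carries a benzene ring attached through one ring carbon, with a fluorine atom on each of the five remaining ring carbons. In the trifluoromethyl member, C6 carries one carbon bearing three fluorine atoms. The rest of each reactant is a cyclopentene ring, which runs from C6 through C8, C9 and an unlabelled methylene carbon to C3, and C3 is bonded back to C6. The ring double bond is C8-C6.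

In both reactions, H9-C9 breaks, C3-H3 breaks and H9-H3 forms. Within the ring, C8-C6 drops to a single bond, C9-C8 rises to a double bond and C6-C3 rises to a double bond. The varied group sits on C6, which carries no departing hydrogen and is itself an atom of two of these ring bonds. C6 is directly bonded to C3, one of the two carbons that give up a hydrogen, and it stands two bonds from C9, the other. The products of each reaction are dihydrogen and a cyclopentadiene that keeps the varied group on C6, with the unlabelled methylene carbon between C3 and C9.

The geometries come from B3LYP-D3(BJ)/def2-SVP for both levels; the zero of both barriers is the reactant at its lowest located minimum; two barriers that lie 1.0 kcal/mol or less apart count as too close to call; the numbers compared are electronic energies in the gas phase.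

At M06-2X/def2-TZVP the barrier is 65.8 kcal/mol for the pentafluorophenyl member and 66.8 kcal/mol for the trifluoromethyl member, a gap of 1.0 kcal/mol: too close to call.

The barriers at ωB97M-V/def2-TZVP are 64.6 kcal/mol for the pentafluorophenyl member and 65.7 kcal/mol for the trifluoromethyl member, a gap of 1.1 kcal/mol with the pentafluorophenyl member as the lower.

Going from M06-2X/def2-TZVP to ωB97M-V/def2-TZVP, the barrier of the pentafluorophenyl member moves by -1.2 kcal/mol, that of the trifluoromethyl member by -1.1 kcal/mol: the gap (the trifluoromethyl member's barrier less the pentafluorophenyl member's) goes from +1.0 kcal/mol to +1.1 kcal/mol and so moves by 0.1 kcal/mol.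

Across 213 counted pairs of 178 reactions in this class, barriers move by 1.1 kcal/mol in the median, gaps by 0.1 kcal/mol, each taken without its sign; in eight of ten pairs the gap moves by 0.2 kcal/mol at most; 75 of the pairs have a gap that is called at M06-2X/def2-TZVP: at ωB97M-V/def2-TZVP the order is kept in 65 of these, turned round in none and too close to call in 10; this pair is among those counted.

For a further pair of this class, take the gap at M06-2X/def2-TZVP as the estimate of the gap at ωB97M-V/def2-TZVP, usually to within 0.2 kcal/mol; the barriers themselves move at least twice as far: 1.1 kcal/mol in the median against 0.1 kcal/mol; these numbers are on the change of level alone, not on how true either level is.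

This pair's gap moves by 0.1 kcal/mol, within the allowance of 0.2 kcal/mol; at M06-2X/def2-TZVP the two are too close to call; at ωB97M-V/def2-TZVP the pentafluorophenyl member has the lower barrier.

How often such an estimate holds was counted on some computed cases of the class; for further cases it may hold less often.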